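`C[c:2]1oc(=O)[cH:6][cH:5][cH:4]1.CO[C:1]#[CH:8]`

Let's start with what stays the same. In both reactions the six-membered ring `C[c:2]1[cH:4][cH:5][cH:6]c(=O)o1`, with five carbons and one oxygen, meets a molecule that carries a carbon-carbon triple bond with a hydrogen at one end. In both, the same two bonds form: C6-C1 and C2-C8. Here is the methoxy case as drawn, with its labels: `C[c:2]1oc(=O)[cH:6][cH:5][cH:4]1.CO[C:1]#[CH:8]>>CO[C:1]1=[CH:8][C@:2]2(C)OC(=O)[C@H:6]1[CH:5]=[CH:4]2`. Read the ring atoms off for yourself. C2 carries the methyl group and the ring oxygen, and C6 stands next to the carbonyl carbon. In the product, C1-C8 is a double bond, and so is C5-C4.

Now, what do you change? One group, the one on C1. The methoxy member brings `[CH:8]#[C:1]OC` and the trifluoromethyl member brings `[CH:8]#[C:1]C(F)(F)F`. Where does that group sit relative to the reacting atoms? Directly on C1, an atom that gains a bond in this step, while C8, the hydrogen end of the triple bond, takes the other new bond.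

That leaves two open questions for you. What does the change do to the barrier, and what does it do at the transition state?

Take the barrier. What follows is electronic energy at ωB97M-V/def2-TZVP on geometries from B3LYP-D3(BJ)/def2-SVP in the gas phase wherever nothing else is named, with each barrier counted from the separated molecules. In the calculation, from the trifluoromethyl member to the methoxy member the barrier in electronic energy above the separated molecules at ωB97M-V/def2-TZVP//B3LYP-D3(BJ)/def2-SVP in the gas phase goes up by 2.1 kcal/mol, from 20.6 kcal/mol to 22.7 kcal/mol. Beside that stands a second computed pair: the barrier in electronic energy above the separated molecules at B3LYP-D3(BJ)/def2-SVP in the gas phase for the trifluoromethyl member, 16.4 kcal/mol, is lower than that for the methoxy member, 19.2 kcal/mol.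

Now look at each transition state in turn. By bond order is meant the Wiberg bond order in the IAO basis, by charge the IAO charge, at B3LYP-D3(BJ)/def2-SVP. The group stands on C1, and the bond to ask about is C6-C1, with C2-C8 as its partner. Has one of them come further than the other? At the transition state of the trifluoromethyl member, C2-C8 and C6-C1 are about equally far along. Turn to the methoxy group: C2-C8 and C6-C1 are about equally far along at the transition state of the methoxy member. Where on the path does the saddle point stand? The transition state is early in both members. Across the pair, the two members are about the same in the mean share of their change in bond order that the two forming bonds have made, the charge on C6, the charge on C2 and the synchronicity, all at the transition state.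

Where does each step end? The reaction energy in electronic energy between the separate, relaxed molecules of the two sides at ωB97M-V/def2-TZVP//B3LYP-D3(BJ)/def2-SVP in the gas phase for the methoxy member, -48.5 kcal/mol, is lower than that for the trifluoromethyl member, -44.4 kcal/mol.

Go back to the transition state now, and to the two carbons of the triple bond. What charge do you find on the carbon that bears the group? The charge on C1 at the transition state of the methoxy member, 0.16 e, is more positive than that at the transition state of the trifluoromethyl member, -0.10 e. And on its partner at the hydrogen end? The charge on C8 at the transition state of the methoxy member, -0.34 e, is more negative than that at the transition state of the trifluoromethyl member, -0.18 e.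

Does the charge on C8 go along with the barrier in this pair?

In this pair the lower barrier in electronic energy above the separated molecules at ωB97M-V/def2-TZVP//B3LYP-D3(BJ)/def2-SVP in the gas phase goes with the less negative charge on C8 at the transition state.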